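At the reactant end of the path nothing is joined yet, and the two partners can be read straight off the drawing: `C[N+:3](=[CH2:7])[N-:1]C(=O)C(F)(F)F` and `FC(F)C[C:4]#[CH:2]`. In the nitrogen compound, a methylene carbon, C7, is double-bonded to N3. N3 carries a methyl group and the formal plus charge. Next to it stands N1, which carries the formal minus charge and an amide carbonyl with a trifluoromethyl group on it. The reacting part of this molecule is a chain of three atoms, C7, N3 and N1, and its two ends, C7 and N1, are the atoms that pick up new partners. In the alkyne, C2 is the carbon with the hydrogen on it, and C4 is the inner carbon, which carries a chain of two carbons ending in two fluorines.

What comes out is `C[N:3]1[CH2:7][C:4](CC(F)F)=[CH:2][N:1]1C(=O)C(F)(F)F`. As drawn, from left to right, this step is a 1,3-dipolar cycloaddition of an azomethine imine to an alkyne. Two bonds form, C7-C4 and N1-C2. C7-N3 drops to a single bond, and C4-C2, a triple bond on the left, stands as a double bond on the right. The product has one five-membered ring, with two nitrogens side by side in it, a methyl group on one of them and the trifluoroacetyl group on the other. The ring double bond has the fluorinated chain on one carbon and a hydrogen on the other.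

What a synthetic chemist wants from the calculation is plain: how high the pass is and where it lies on the way. What follows is electronic energy at B3LYP-D3(BJ)/def2-SVP in the gas phase, with each barrier counted from the complex of the two partners, wherever nothing else is named. Charges are IAO charges and bond orders are Wiberg bond orders in the IAO basis.

Look at the gaps C7-C4 and N1-C2: the point at 3% of the stretch of the path in which the bonds change has an electronic energy at B3LYP-D3(BJ)/def2-SVP in the gas phase of 6.3 kcal/mol above the complex of the two partners, with 2.70 Å for C7-C4 (bond order 0.06), 2.55 Å for N1-C2 (0.07). Where does the transition state lie on the way to joining C7 to C4 and N1 to C2? The transition state lies at 35% of the stretch of the path in which the bonds change. How high is the pass for these four atoms, C7, C4, N1 and C2? For C7-C4 and N1-C2 to form, the calculation gives a 12.0 kcal/mol barrier at B3LYP-D3(BJ)/def2-SVP in the gas phase, in electronic energy, above the complex of the two partners, and beside it stands a 15.6 kcal/mol barrier at ωB97M-V/def2-TZVP//B3LYP-D3(BJ)/def2-SVP in the gas phase, in electronic energy, above the complex of the two partners. How far have C7-C4 and N1-C2 come at the transition state? The two forming bonds have made 27% of their change in bond order at the transition state, on average: by that measure (under 40% early, over 60% late) it is early; where it lies on the way, in per cent of the stretch, is another measure. For C7-C4 and N1-C2, along the path the bonds change in one stage.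

Then look at C7-C4 and N1-C2 once more: the point at 99% of the stretch of the path in which the bonds change has an electronic energy at B3LYP-D3(BJ)/def2-SVP in the gas phase of 37.3 kcal/mol below the complex of the two partners, with 1.53 Å for C7-C4 (bond order 0.97), 1.53 Å for N1-C2 (0.99). At 99% of that stretch the path is not yet at its end: the energy there lies 18.1 kcal/mol above the minimum at the product end of the path. For the whole step the calculation finds a -55.4 kcal/mol reaction energy at B3LYP-D3(BJ)/def2-SVP in the gas phase, in electronic energy, between the minima at the two ends of the path.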